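Let us put on the board what the forecaster could see, and what stayed hidden from it. It saw the drawn structures, the list of bonds that change, the level and the medium. It saw none of the calculated values. The reaction as drawn is `COC[N:2]=[N+:9]=[N-:6].COB(OC)[C:4]#[CH:5]>>COC[n:2]1[n:9][n:6][cH:5][c:4]1B(OC)OC`, and partner A is `COC[N:2]=[N+:9]=[N-:6]`, which bears N2, N6 and N9, and partner B is `[CH:5]#[C:4]B(OC)OC`, which bears C4 and C5. Reading the drawing, two new bonds appear, N2-C4 forms and N6-C5 forms, and with them a five-membered ring closes. N2 carries the methoxymethyl group, N6 is the free end of the chain of three nitrogens, C4 carries the dimethoxyboryl group and C5 carries only a hydrogen.

Now the reasoning, told as it went. The forecaster reasoned that the vacant orbital on boron would polarise the triple bond, but mistook C5 for the nucleophilic end and C4 for the electrophilic one, whereas such a pi acceptor makes the far carbon, C5, the electrophilic end. It thought, also mistakenly, that N6 would be the more nucleophilic nitrogen and N2 the more electrophilic one, whereas in an azide the substituted nitrogen, N2, is the nucleophilic end. The forecaster concluded that the pairing asked about should suit these polarities (a further mistake, since it joins ends of like polarity) and should bring the barrier below that of an alkyne without such a group. The forecaster argued that the climb should still cost a good deal, because the chain of nitrogens would have to bend and the alkyne would have to leave linearity. It thought that locking two partners into one arrangement would add to the free energy. For the geometry, the forecaster expected N6-C5 to be the more advanced contact, since it would join what the forecaster took to be the two most reactive ends, and expected N2-C4 beside the boryl group to trail slightly. The forecaster pictured a ring not yet closed with its pi bonds largely intact, so the saddle point was expected to be early.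

We turn to the calculation, geometry before energy. As to shape, the path runs in one stage. At the saddle point we find N2-C4 measuring 2.30 Å at the transition state. The forecast of 2.30 Å for N2-C4 is exactly the calculated value and counts as a hit. The other contact is N6-C5 measuring 1.99 Å. On this second distance, the forecast of 2.15 Å for N6-C5 is 0.16 Å longer than the calculated value.

How far has the bonding come at that point? A word on definitions is needed here: charges are IAO charges and bond orders are Wiberg bond orders in the IAO basis, at B3LYP-D3(BJ)/def2-SVP. With that settled, N2-C4 has covered 19% of the way to its product bond order at the transition state, and N6-C5 has covered 30% of the way to its product bond order. Averaged over the pair, the two forming bonds have made 24% of their change in bond order on average. The old multiple bonds show a bond order of 2.06 for N9-N6 and a bond order of 2.47 for C4-C5. On where the saddle point lies along the way, the blind forecast that the transition state would be early holds: this is an early transition state.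

That leaves the energies, and we fix the convention once: what follows is free energy (harmonic, 1 atm) at PBE0-D3(BJ)/def2-TZVP on geometries from B3LYP-D3(BJ)/def2-SVP in the gas phase wherever nothing else is named, with each barrier counted from the complex of the two partners. Across the whole path the computation returns a reaction energy of -60.0 kcal/mol in free energy (harmonic, 1 atm) between the minima at the two ends of the path at PBE0-D3(BJ)/def2-TZVP//B3LYP-D3(BJ)/def2-SVP in the gas phase. What does the choice of functional do to the climb? One of the other functionals yields a barrier in free energy (harmonic, 1 atm) above the complex of the two partners at M06-2X/6-311+G(d,p)//B3LYP-D3(BJ)/def2-SVP in the gas phase that comes to 25.5 kcal/mol. The value that we write at the bottom of the board is a barrier in free energy (harmonic, 1 atm) above the complex of the two partners at PBE0-D3(BJ)/def2-TZVP//B3LYP-D3(BJ)/def2-SVP in the gas phase that comes to 19.8 kcal/mol. Set beside that number, the blind forecast of 24.0 kcal/mol for the barrier in free energy (harmonic, 1 atm) above the complex of the two partners at PBE0-D3(BJ)/def2-TZVP//B3LYP-D3(BJ)/def2-SVP in the gas phase lies 4.2 kcal/mol over the calculated value. For steps much like this one the more reliable ωB97M-V/def2-TZVP puts the reaction energy about 3 kcal/mol higher than PBE0-D3(BJ)/def2-TZVP does, which would make it about -57 kcal/mol in free energy for this step.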